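Start with the groups around the reacting atoms. In `c1ccc([CH:5]=[N+:7]=[N-:8])cc1` the carbon C5 bears a phenyl ring and a hydrogen and is joined to N7, which is joined to the terminal N8. In `CC(=O)[C:1]#[CH:6]` the carbon C1 carries the acetyl group, and C6 is the end of the alkyne with only a hydrogen. In the product `CC(=O)[C:1]1=[CH:6][N:8]=[N:7][C@@H:5]1c1ccccc1` C5-C1 forms and N8-C6 forms, so a ring of five atoms closes.

What would one expect from these structures alone? The forecaster reasoned that the acetyl group should place the electrophilic character on C6, so that the matched pairing would join C5 to C6. It reasoned that the pairing at hand should therefore cost more than the other one. The forecaster judged additions of this type to be easy by nature, so it expected the extra cost to stay limited. For the reaction energy the forecaster reasoned that trading two pi bonds for two sigma bonds should release much energy. It thought that the lost conjugation of the phenyl ring with the diazo unit would take some of that back.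

How high is the saddle point? First the convention: what follows is electronic energy at ωB97M-V/def2-TZVP on geometries from B3LYP-D3(BJ)/def2-SVP in the gas phase wherever nothing else is named, with each barrier counted from the separated molecules. The calculation gives a barrier in electronic energy above the separated molecules at ωB97M-V/def2-TZVP//B3LYP-D3(BJ)/def2-SVP in the gas phase that comes to 9.6 kcal/mol. On the height, the blind forecast of 14.0 kcal/mol for the barrier in electronic energy above the separated molecules at ωB97M-V/def2-TZVP//B3LYP-D3(BJ)/def2-SVP in the gas phase lies 4.4 kcal/mol over the calculated value. The blind forecast of -48.0 kcal/mol for the reaction energy in electronic energy between the separate, relaxed molecules of the two sides at ωB97M-V/def2-TZVP//B3LYP-D3(BJ)/def2-SVP in the gas phase lies 8.0 kcal/mol over the calculated value.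

What does the kind of energy do to this number? With zero-point energy the saddle point has a barrier in electronic energy with zero-point energy above the separated molecules at ωB97M-V/def2-TZVP//B3LYP-D3(BJ)/def2-SVP in the gas phase that comes to 10.7 kcal/mol. The enthalpy version is a barrier in enthalpy above the separated molecules at ωB97M-V/def2-TZVP//B3LYP-D3(BJ)/def2-SVP in the gas phase that comes to 10.2 kcal/mol. The harmonic free energy leads to a barrier in free energy (harmonic, 1 atm) above the separated molecules at ωB97M-V/def2-TZVP//B3LYP-D3(BJ)/def2-SVP in the gas phase that comes to 23.2 kcal/mol.

What is the treatment of low modes after Grimme? Each vibration's entropy is placed between that of a harmonic oscillator and that of a free rotor, the closer to the rotor the softer the vibration, while zero-point energy and enthalpy stay harmonic. With it the computed value is a barrier in free energy (low modes after Grimme, 1 atm) above the separated molecules at ωB97M-V/def2-TZVP//B3LYP-D3(BJ)/def2-SVP in the gas phase that comes to 24.2 kcal/mol. Changing the standard state as well leaves a barrier in free energy (low modes after Grimme, 1 M) above the separated molecules at ωB97M-V/def2-TZVP//B3LYP-D3(BJ)/def2-SVP in the gas phase that comes to 22.3 kcal/mol.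

From where is the count taken? The two molecules form a complex, and from that zero the same saddle point has a barrier in electronic energy above the complex of the two partners at ωB97M-V/def2-TZVP//B3LYP-D3(BJ)/def2-SVP in the gas phase that comes to 17.0 kcal/mol.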